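One oxygen and four carbons make up the ring of `COCc1ccc([C:9]2=[CH:8][C:5](=[O:7])[C:2](=[O:1])[O:4]2)cc1`. C2 and C5 are neighbouring carbonyl carbons, with O1 on C2 and O7 on C5. The ring oxygen O4 links C2 to C9. C9 bears the phenyl ring with its methoxymethyl group and is double-bonded to C8, which carries a single hydrogen and joins C5. The reaction as drawn is `COCc1ccc([C:9]2=[CH:8][C:5](=[O:7])[C:2](=[O:1])[O:4]2)cc1>>COCc1ccc([C:9]([CH:8]=[C:5]=[O:7])=[O:4])cc1.[C-:2]#[O+:1]`. As drawn, from left to right, this step is a loss of carbon monoxide from a furan-2,3-dione to an alpha-oxoketene.

Read from the drawing, O4-C2 and C2-C5 break, so C2 departs with O1 as carbon monoxide, and O1-C2 rises to a triple bond. In the fragment that remains, O4-C9 rises to a double bond, C5-C8 rises to a double bond and C8-C9 drops to a single bond.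

The saddle point and the minima on both sides were optimised at B3LYP-D3(BJ)/def2-SVP in gas phase, and every other level named here is a single point on those structures. How high does the saddle point stand at the level of the geometry? What does each of the other levels give for it, and how far does each number stand from that of the geometry's own level? What follows is electronic energy at B3LYP-D3(BJ)/def2-SVP in the gas phase wherever nothing else is named, with each barrier counted from the reactant at its lowest located minimum.

For this step the calculation finds a barrier of 28.7 kcal/mol in electronic energy above the reactant at its lowest located minimum at B3LYP-D3(BJ)/def2-SVP in the gas phase. The single points then take the levels one functional after another, and within one functional one basis set after another. The first of them yields a barrier of 28.9 kcal/mol in electronic energy above the reactant at its lowest located minimum at B3LYP/def2-SVP//B3LYP-D3(BJ)/def2-SVP in the gas phase. The next yields a barrier of 28.0 kcal/mol in electronic energy above the reactant at its lowest located minimum at B3LYP/6-31G(d)//B3LYP-D3(BJ)/def2-SVP in the gas phase. With a different functional and basis set, the computed value is a barrier of 32.8 kcal/mol in electronic energy above the reactant at its lowest located minimum at PBE0-D3(BJ)/def2-TZVP//B3LYP-D3(BJ)/def2-SVP in the gas phase. The last of the single points yields a barrier of 29.6 kcal/mol in electronic energy above the reactant at its lowest located minimum at ωB97X-D/6-311+G(d,p)//B3LYP-D3(BJ)/def2-SVP in the gas phase.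

What separates the two sides of the drawn equation at these same levels? Computed for the step as drawn, there is a reaction energy of 22.7 kcal/mol in electronic energy between the separate, relaxed molecules of the two sides at B3LYP-D3(BJ)/def2-SVP in the gas phase, alongside a reaction energy of 19.7 kcal/mol in electronic energy between the separate, relaxed molecules of the two sides at B3LYP/def2-SVP//B3LYP-D3(BJ)/def2-SVP in the gas phase and a reaction energy of 20.0 kcal/mol in electronic energy between the separate, relaxed molecules of the two sides at B3LYP/6-31G(d)//B3LYP-D3(BJ)/def2-SVP in the gas phase. The two remaining levels give a reaction energy of 25.7 kcal/mol in electronic energy between the separate, relaxed molecules of the two sides at PBE0-D3(BJ)/def2-TZVP//B3LYP-D3(BJ)/def2-SVP in the gas phase and a reaction energy of 16.2 kcal/mol in electronic energy between the separate, relaxed molecules of the two sides at ωB97X-D/6-311+G(d,p)//B3LYP-D3(BJ)/def2-SVP in the gas phase.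

That leaves the barrier at each single point set against the geometry's own level, taken in the same sequence. For the first of them, in electronic energy in the gas phase, the change from B3LYP-D3(BJ)/def2-SVP to B3LYP/def2-SVP//B3LYP-D3(BJ)/def2-SVP moves the barrier, counted from the reactant at its lowest located minimum, by 0.2 kcal/mol, which counts as about the same. For the second, in electronic energy in the gas phase, the change from B3LYP-D3(BJ)/def2-SVP to B3LYP/6-31G(d)//B3LYP-D3(BJ)/def2-SVP moves the barrier, counted from the reactant at its lowest located minimum, by 0.7 kcal/mol, which counts as about the same. For the third, in electronic energy in the gas phase, the change from B3LYP-D3(BJ)/def2-SVP to PBE0-D3(BJ)/def2-TZVP//B3LYP-D3(BJ)/def2-SVP raises the barrier, counted from the reactant at its lowest located minimum, by 4.1 kcal/mol. For the last, in electronic energy in the gas phase, the change from B3LYP-D3(BJ)/def2-SVP to ωB97X-D/6-311+G(d,p)//B3LYP-D3(BJ)/def2-SVP moves the barrier, counted from the reactant at its lowest located minimum, by 0.9 kcal/mol, which counts as about the same.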